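How does this azimine take up the alkyne, and how high is the climb on the way?

Let us begin at the reactant end of the path, with the azimine and the alkyne on the left of the arrow: `CC(=O)[N-:7]/[N+:9](C)=[N:8]/C1CC1.[CH:4]#[CH:3]>>CC(=O)[N:7]1[N:9](C)[N:8](C2CC2)[CH:4]=[CH:3]1`. As drawn, from left to right, this step is a 1,3-dipolar cycloaddition of an azimine to an alkyne.

Take the left side slowly, atom by atom. The chain of three nitrogens runs N7, N9, N8, with N9 in the middle. N7 carries the acetyl group and the formal negative charge. N9 carries the methyl group and the formal positive charge. N8 carries the cyclopropyl group and is joined to N9 by a double bond. The partner is a pair of carbons, C3 and C4, joined by a triple bond, and each of them has one hydrogen.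

Now read the right side of the arrow. Each end of the nitrogen chain has picked up one alkyne carbon. Two bonds form, N8-C4 and N7-C3. The product holds a five-membered ring. As drawn, N8-N9 drops to a single bond, and C4-C3 is a double bond on the right. The methyl group is still on N9, the acetyl group on N7 and the cyclopropyl group on N8.

The drawing ends there, and the remaining questions concern the path, where we need two conventions. Energies are given in electronic energy at B3LYP-D3(BJ)/def2-SVP in the gas phase, unless something else is named, and a barrier is counted from the complex of the two partners. By bond order is meant the Wiberg bond order in the IAO basis.

Look at the two gaps, N8-C4 and N7-C3: at 2% of the stretch of the path in which the bonds change the electronic energy at B3LYP-D3(BJ)/def2-SVP in the gas phase is 9.3 kcal/mol above the complex of the two partners, with N8-C4 at 2.58 Å (bond order 0.07), N7-C3 at 2.53 Å (0.07).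

Where does the transition state lie? The transition state comes at 41% of the stretch of the path in which the bonds change. Seen from the bonds, judged by how far the bond changes have come, the transition state is early.

How high is that point? This step has a 16.0 kcal/mol barrier in electronic energy above the complex of the two partners at B3LYP-D3(BJ)/def2-SVP in the gas phase. Beside it stands a 19.6 kcal/mol barrier in electronic energy above the complex of the two partners at ωB97M-V/def2-TZVP//B3LYP-D3(BJ)/def2-SVP in the gas phase.

Which of the two new bonds has come further at that point? At the transition state, N8-C4 and N7-C3 are about equally far along.

And do the two bonds change one after the other, or side by side? Along the path N8-C4 and N7-C3 change together.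

Where is each of them half changed? N8-C4 is half changed at 56% of the stretch of the path in which the bonds change, and N7-C3 is half changed at 57% of that stretch.

Look again at N8-C4 and N7-C3: at 76% of the stretch of the path in which the bonds change the electronic energy at B3LYP-D3(BJ)/def2-SVP in the gas phase is 6.4 kcal/mol below the complex of the two partners, with N8-C4 at 1.73 Å (bond order 0.84), N7-C3 at 1.77 Å (0.78).

At 76% of that stretch the path is not yet at its end: the energy there lies 43.4 kcal/mol above the minimum at the product end of the path. The calculation gives a -49.8 kcal/mol reaction energy in electronic energy between the minima at the two ends of the path at B3LYP-D3(BJ)/def2-SVP in the gas phase.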